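Here is the step you asked about: `[RhH2+:3]<-1<-2(<-[CH:6](=[CH2:5]1)[O:8]c1cncc(c1)N1CCCNCC1)(<-[OH:4]C)<-[P:7](C)(c1c(cccc1)[P:1]2(C)C)C>>[RhH+:3]<-1(<-[P:1](c2c(cccc2)[P:7]1(C)C)(C)C)([C@@H:6]([CH3:5])[O:8]c1cncc(c1)N1CCNCCC1)<-[OH:4]C`.

Start at the far end of the drawing, the saturated ring with two nitrogens, joined through one of them to a pyridine ring. That pyridine ring carries O8, and O8 leads to C6, which holds C5 through the alkene bond. Both alkene carbons lean on Rh3, and beside them on the metal sits H3, next to a second hydrogen that stays in its place throughout. In the starting complex Rh3 holds bis(dimethylphosphino)benzene and methanol. The step is a hydride shift from a cationic rhodium dihydride to the end carbon of a bound alkene. Reading the labels, C5-H3 forms, and Rh3-H3 and Rh3-C5 pass into an agostic contact. A neural network potential named OrbMol v2 supplied geometries and energies.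

Some questions stay open on the page. Does the alkene need to turn before H3 can reach C5? The alkene starts lined up with the bond from Rh3 to H3, so no turn is in the barrier. Does C5 truly leave the metal, as the drawing suggests? Though it is not drawn, at the end H3 and C5 are still held by Rh3, an agostic contact. What balances the charge on the metal? The complex holds a single positive charge overall, with no counterion.

Now take the shape, bond by bond, beginning with the moving hydrogen. Rh3-H3 passes from 1.58 Å through 1.63 Å at the top of the barrier to 1.92 Å. C5-H3 is 1.16 Å in the final form. No length is given for C5-H3 at the saddle point, where the method is less certain. Then turn to the carbons. In the starting form Rh3-C5 is 2.26 Å, at the top of the barrier 2.22 Å, in the final form 2.36 Å. In the starting form C6-C5 is 1.37 Å, at the top of the barrier 1.42 Å, in the final form 1.50 Å, and at the top of the barrier Rh3-C6 is 2.11 Å, in the final form 2.03 Å. Next come the phosphorus atoms on the benzene ring. Rh3-P7 moves from 2.35 Å in the starting form to 2.31 Å at the top of the barrier and to 2.21 Å in the final form, while Rh3-P1 is 2.25 Å in the starting form, 2.31 Å at the top of the barrier and 2.36 Å in the final form. Does H4 of the methanol reach O8 along the way? In the starting form H4···O8 is 2.0 Å, at the top of the barrier 1.9 Å, in the final form 1.9 Å.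

Last come the energies. OrbMol v2 approximates ωB97M-V/def2-TZVPD; a small network taught at this level on similar steps corrected its electronic energies. The electronic energies hold no zero-point energy, and a hydrogen moves in this step. Energies are gas-phase electronic energy, measured from the first minimum. This step has a barrier of 4.5 kcal/mol. The barrier comes from a single starting conformer. One arrangement of the ligands was computed. The second minimum sits 3.9 kcal/mol below the first, and it faces a barrier that comes to 8.4 kcal/mol for the way back.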